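On seeing `c1c2[C@H](C[N:2](C)Cc2sc1[N+](=O)[O-])c1ccc(Cl)cc1.[CH3:4][Cl:3]>>c1c([C@@H]2c3c(C[N+:2](C2)([CH3:4])C)sc([N+]([O-])=O)c3)ccc(Cl)c1.[Cl-:3]`, the forecaster reasoned that two neutral partners would turn into a pair of separated charges. As drawn, the step is a displacement of halide from an alkyl halide by a tertiary amine. As drawn, N2 in the substrate, `O=[N+]([O-])c1sc2c([C@@H](c3ccc(Cl)cc3)C[N:2](C)C2)c1`, bears one methyl group and two ring carbons, and C4 in the chloromethane, `[CH3:4][Cl:3]`, bears Cl3. In the product, `c1c(Cl)ccc(c1)[C@@H]1c2cc(sc2C[N+:2]([CH3:4])(C1)C)[N+]([O-])=O`, N2 bears a second methyl group and a formal positive charge, and Cl3 stands alone as chloride, `[Cl-:3]`. N2-C4 forms and C4-Cl3 breaks.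

The forecaster pictured N2 attacking C4 from the back. It reasoned that only the mutual attraction of the growing charges and the polarizability of the substrate would ease their separation. The forecaster thought that a tertiary nitrogen like N2 would be a fairly good donor. It reasoned that the nitrothiophene unit would pull some electron density from N2 and slightly weaken its attack. It reasoned as well that the same unit and the chlorine-bearing aryl ring could ease the positive charge on N2. The forecaster concluded that these effects would roughly offset one another. The forecaster thought that the weak binding of the two partners would add to the climb. At the saddle point, C4-Cl3 should be stretched well past its normal length, with chloride substantially departed. N2-C4 should be clearly longer than the bond in the product, and it should be fairly advanced.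

Now for the calculation. OrbMol v2 (a neural network potential) provided both energies and geometries. From here on, gas-phase electronic energy is meant, measured from the complex of both partners, if nothing else is said. The climb comes out as a barrier of 31.6 kcal/mol. The blind guess of 27.0 kcal/mol for the barrier ended up 4.6 kcal/mol too low. A single initial conformer stands behind the barrier.

Next come the two partners and their bonds. Wiberg bond orders and charges stem from GFN2-xTB. The substrate has given up charge at the transition state, and the chloromethane has taken up charge at the transition state. The two changing bonds show an N2-C4 bond order of 0.44 at the saddle point and a C4-Cl3 bond order of 0.48.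

For the bond to chlorine, the computation finds C4-Cl3 of length 1.78 Å at the path's reactant end, and then C4-Cl3 measuring 2.35 Å in the transition structure. The forecast of 2.40 Å for C4-Cl3 came out 0.05 Å too long. For the bond to nitrogen, the optimised structures have N2-C4 at 1.52 Å at the product end, and then N2-C4 measuring 1.88 Å at the saddle point. The forecast of 1.94 Å for N2-C4 turned out 0.06 Å too long. The potential was trained to match ωB97M-V in def2-TZVPD.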